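`F[C@H:8]1[CH2:6][CH:4]=[N:7]1`

The bonds that have to change are C6-C8, C6-C4, N7-C8 and C4-N7, and the whole job is drawn in `F[C@H:8]1[CH2:6][CH:4]=[N:7]1>>F/[CH:8]=[N:7]/[CH:4]=[CH2:6]`. All four link atoms that are already neighbours in the reactant.

I start with the left-hand structure. It is a four-membered ring of C8, C6, C4 and N7. C8 carries the fluorine and one hydrogen and is a stereocentre as drawn. C6 is a methylene group with two hydrogens. C4 carries one hydrogen and is joined to N7 by the one double bond in the ring. N7 has no hydrogen and closes the ring through its single bond to C8.

Now the right-hand structure. The ring is gone, and what remains is an open chain in the order C6, C4, N7, C8, with a methylene end at C6 and the fluorine at the other end on C8. The chain has two double bonds, one at each end, with a single bond between them.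

Going from one structure to the other, C6-C8 breaks. C6-C4 rises to a double bond. N7-C8 rises to a double bond. C4-N7 drops to a single bond. With curly arrows I push two electron pairs round the ring: the pair of C6-C8 moves in to C6-C4, and the double-bond pair of C4-N7 moves out to N7-C8. Every hydrogen stays on its carbon, and the carbon-fluorine bond stays as it is, so the fluorine ends up on a carbon double-bonded to nitrogen. C8 is no stereocentre in the product, and the drawn double bond N7-C8 has the fluorine and C4 on opposite sides.

No structure was relaxed in a solvent: each number there rests on single points at the gas-phase geometries and is set against the gas phase; energies are electronic, at B3LYP-D3(BJ)/def2-SVP, the barrier counted from the minimum at the reactant end of the path; 0.5 kcal/mol or less counts as about the same. The calculation gives the ring opening a barrier of 26.3 kcal/mol in the gas phase. The conductor-like model raises the barrier by 1.2 kcal/mol in acetonitrile and raises it by 0.6 kcal/mol in toluene. SMD raises the barrier by 2.4 kcal/mol in acetonitrile and raises it by 1.6 kcal/mol in toluene. Between the conductor-like model and SMD the barrier differs most for acetonitrile: by 1.2 kcal/mol, SMD's being the higher. By charge is meant the IAO charge. The labelled atoms are C8, which bears the fluorine, the methylene carbon C6, C4 and the ring nitrogen N7, and the bonds that change at them are C6-C8, which breaks, C6-C4 and N7-C8, which each rise to a double bond, and C4-N7, which drops to a single bond. Signs aside, the labelled atoms bear about as much charge at the transition state as at the reactant end of the path. Take 100 steps computed alike whose labelled atoms bear about as much charge, signs aside, at the transition state: acetonitrile in the conductor-like model lowers the barrier in 51 of them, leaves it about the same in 33 and raises it in 16; this step is among the 16 with the higher barrier; in SMD acetonitrile raises this step's barrier.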